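Look at the bonds that have to be made and broken in `C[C:1](C)=[S+:5][O-:3].C[C:8]#[C:4]c1ccc(C#N)cc1>>C[C:1]1(C)[S:5][O:3][C:8](C)=[C:4]1c1ccc(C#N)cc1`. What has to form? Two new bonds, C1-C4 and O3-C8. What has to break? No bond breaks outright. C1-S5 drops to a single bond, and C4-C8 drops to a double bond. S5-O3 is drawn as a single line on both sides of the arrow, so the drawing alone tells you nothing about it.

Now take the partners one at a time. In `C[C:1](C)=[S+:5][O-:3]` the carbon C1 carries two methyl groups and is double-bonded to S5. S5 carries the formal positive charge and is bonded to O3, which carries the formal negative charge. That gives you a chain of three atoms, C1, S5 and O3, and its two ends, C1 and O3, are the atoms that take the new bonds. The other partner, `C[C:8]#[C:4]c1ccc(C#N)cc1`, is an alkyne: C8 carries a methyl group, and C4 carries a benzene ring with a cyano group in the para position.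

Which end of the triple bond meets which end of the chain? Read it off the product, `C[C:8]1=[C:4](c2ccc(C#N)cc2)[C:1](C)(C)[S:5][O:3]1`. C1 is bonded to C4, the carbon with the aryl ring, and O3 is bonded to C8, the carbon with the methyl group. Walk round the product ring and you pass C1, S5, O3, C8 and C4, then arrive back at C1. What has become of C1? It now has four single bonds, to its two methyl carbons, to S5 and to C4. The product is drawn with no formal charges on S5 and O3, and the cyano group is drawn the same on both sides. All of this belongs to the same step, and at the saddle point the reacting atoms form a ring of five atoms. How high is that saddle point?

Each number in a solvent rests on single points at the gas-phase geometries, in electronic energy at B3LYP-D3(BJ)/def2-SVP, and is set against the gas phase; the barrier is counted from the complex of the two partners; up to 0.5 kcal/mol counts as about the same. The calculation gives a barrier of 22.9 kcal/mol in the gas phase for this step. Acetonitrile raises the barrier by 1.4 kcal/mol in the conductor-like model and raises it by 1.0 kcal/mol in SMD. Toluene raises the barrier by 0.7 kcal/mol in the conductor-like model and raises it by 0.4 kcal/mol in SMD: the second counts as about the same as in the gas phase. In the conductor-like model the barrier comes out 0.7 kcal/mol higher in acetonitrile than in toluene. The charges are IAO charges. The labelled atoms are the chain atoms C1, S5 and O3 and the alkyne carbons C4 and C8: C1-C4 and O3-C8 form, C1-S5 drops to a single bond, and C4-C8 drops to a double bond. Signs aside, the labelled atoms bear 0.32 e less charge at the transition state than at the reactant end of the path. Take 100 steps computed alike whose labelled atoms bear over 0.10 e less charge, signs aside, at the transition state: acetonitrile in the conductor-like model lowers the barrier in 31 of them, leaves it about the same in 35 and raises it in 34; this step is among the 34 with the higher barrier; in SMD acetonitrile raises this step's barrier. The def2-SVP basis is too small for the bonds of oxidised sulfur. On the same geometries the more reliable ωB97M-V/def2-TZVP gives this step a gas-phase barrier of 30.5 kcal/mol.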